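I start from the drawing: `C=C[N:1]=[N+:5]=[N-:8].c1coc([C:4]#[CH:2])c1>>C=C[n:1]1[n:5][n:8][cH:2][c:4]1-c1ccco1`. N1 of the azide carries a vinyl group. C4 of the alkyne `[CH:2]#[C:4]c1ccco1` carries the furan ring, and C2 carries only its hydrogen. N1-C4 and N8-C2 must form. The new ring has five atoms. Now I set the second azide beside the first: `N#Cc1ccc([N:1]=[N+:5]=[N-:8])cc1`. One group differs. A 4-cyanophenyl ring replaces the vinyl group on N1, and the alkyne stays as it was. The change sits directly on N1, an atom that gains a bond.

What can I draw from the structures alone? I borrow a forecaster's reasoning here. The forecaster reasoned that the cyano group would pull electrons through the ring. It reasoned that this would bring down the frontier orbitals of the azide. The forecaster expected the alkyne's filled orbital to interact with that lowered empty orbital. The vinyl group was thought to leave the accepting orbital of the azide about where it was. The forecaster judged that the effect would weaken on its way through the ring. The forecaster concluded that the 4-cyanophenyl member should have the lower barrier, by a limited gap.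

Now the energies. Unless something else is named, an energy here is an electronic energy at ωB97M-V/def2-TZVP on geometries from B3LYP-D3(BJ)/def2-SVP in the gas phase and a barrier is counted from the separated molecules. The blind forecast that the 4-cyanophenyl member would have the lower barrier holds: the barrier in electronic energy above the separated molecules at ωB97M-V/def2-TZVP//B3LYP-D3(BJ)/def2-SVP in the gas phase for the 4-cyanophenyl member, 18.3 kcal/mol, is lower than that for the vinyl member, 19.6 kcal/mol. Going from one group on N1 to the other, the barrier in electronic energy above the separated molecules at ωB97M-V/def2-TZVP//B3LYP-D3(BJ)/def2-SVP in the gas phase of the 4-cyanophenyl member lies 1.3 kcal/mol below that of the vinyl member. On the size of that gap, the blind forecast of 1.5 kcal/mol for the gap by which the 4-cyanophenyl member would lie below the other, both barriers taken in electronic energy above the separated molecules at ωB97M-V/def2-TZVP//B3LYP-D3(BJ)/def2-SVP in the gas phase, came out 0.2 kcal/mol too large, which counts as a hit.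

I turn to the transition states, one member beside the other. The bond orders are of Wiberg's kind, in the IAO basis, at B3LYP-D3(BJ)/def2-SVP. The bond on the changed atom is N1-C4, and its partner is N8-C2. I take them as a pair. How far have they come? The two members are about the same in the mean share of their change in bond order that the two forming bonds have made, the share of its change in bond order that N1-C4 has made and the share of its change in bond order that N8-C2 has made, all at the transition state. I look inside the vinyl member next, where N8-C2 and N1-C4 are about equally far along at the transition state of the vinyl member. How evenly do the two bonds change in each member? The synchronicity at the transition state of the vinyl member, 0.90, is larger than that at the transition state of the 4-cyanophenyl member, 0.74. Where on the path do these saddle points sit? The transition state is early in both members.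

I commit to that and go to the end of the step. Where does each member finish? The reaction energy in electronic energy between the separate, relaxed molecules of the two sides at ωB97M-V/def2-TZVP//B3LYP-D3(BJ)/def2-SVP in the gas phase for the 4-cyanophenyl member, -70.0 kcal/mol, is higher than that for the vinyl member, -71.1 kcal/mol. One question remains: how do the two barriers stand with the method used for the geometries? The barrier in electronic energy above the separated molecules at B3LYP-D3(BJ)/def2-SVP in the gas phase for the 4-cyanophenyl member, 11.7 kcal/mol, is lower than that for the vinyl member, 12.8 kcal/mol.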